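The fused ring system, the acetyl group and the benzoylamino group stay the same on both sides of the step: `N(c1nn(C(=O)C)c2c1[CH2:1][N:4]([CH2:2]2)[C:5](=[O:3])[c:6]1cc(Cl)ccc1)C(c1ccccc1)=O`.

No bond forms or breaks: this is a rotation around the carbon-nitrogen bond in a tertiary amide.

The core joins an aromatic pyrazole to a saturated ring that holds N4 between the methylene carbons C1 and C2. The pyrazole carries an acetyl group on the ring nitrogen next to the fusion carbon bearing C2, and a benzoylamino group on the ring carbon next to the fusion carbon bearing C1. N4 also carries the carbonyl carbon C5, which bears O3 and the aromatic carbon C6 of a benzene ring with chlorine at a meta position. The moving part is the C5-N4 bond: the carbonyl group and its chlorinated ring turn against the saturated ring, whose methylene carbons flank the axis.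

Behind both energies and geometries stands a neural network potential, OrbMol v2.

The drawing leaves several matters open. Which methylene carbon shares the side of O3 at each end? Through what torsion angles does the carbonyl group pass? How far does C5-N4 stretch on the way, and does N4 fold? Do C5-O3 and C5-C6 respond? Does the chlorinated ring stay still on its own bond? How much energy does the passage cost, and which end lies lower?

The side of O3 is held by C2 at the start and by C1 at the end. Torsion angles follow the turn. At the transition state the torsion angle O3-C5-N4-C2 comes to 65°; it is about -5° at the start and about 165° at the end. The dihedral angle O3-C5-N4-C1 reads -62° at the saddle, against about -160° at the start and about 5° at the end. At the transition state C2 and C1 straddle the carbonyl plane and lean toward O3. Bond lengths at the carbonyl carbon come next. C5-N4 measures 1.44 Å at the saddle point, against 1.36 Å at the start and 1.36 Å at the end. C5-O3 reads 1.21 Å at the saddle point, against 1.22 Å at the start and 1.22 Å at the end. C5-C6 measures 1.49 Å in the transition structure, against 1.50 Å at the start and 1.50 Å at the end. The angle sum at N4 moves from 356° through about 335° at the saddle point to 357°.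

OrbMol v2 mimics ωB97M-V with def2-TZVPD.

A turn about C5-C6 comes with the motion.

Counting starts at the starting minimum, in gas-phase electronic energy.

The passage crosses a barrier of 14.4 kcal/mol.

The path was traced from one starting conformer.

The end minus the start is 0.7 kcal/mol, too little to call one the lower.

Only one of the two paths over the top was computed.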